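Which of all these numbers is the barrier of this step?

Begin with the drawing: `Fc1cccc([N:1]=[N+:8]=[N-:7])c1.C=CC(=O)[CH:9]=[CH2:3]>>C=CC(=O)[C@@H:9]1[N:1](c2cccc(F)c2)[N:8]=[N:7][CH2:3]1`. N1 is the azide nitrogen that carries the benzene ring with its fluorine, N8 is the central azide nitrogen, and N7 is the terminal one. In the other molecule, C9 carries the carbonyl group, and C3 is the methylene end of the same double bond. Beyond the carbonyl group stands a vinyl group, which stays unchanged. Two bonds form, N1-C9 and N7-C3, and a ring of five atoms closes. C9-C3 drops to a single bond, and so does N1-N8.

As drawn, from left to right, this step is a 1,3-dipolar cycloaddition of an azide to an alkene.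

How high is the saddle point between the two ends of this path? In which kind of energy, and counted from where? All the numbers below describe one saddle point, and each is correct under its own label.

The setting, unless another is named: electronic energy, ωB97M-V/def2-TZVP//B3LYP-D3(BJ)/def2-SVP, the gas phase, with a barrier measured from the separated molecules. The calculation arrives at a barrier that comes to 15.9 kcal/mol in electronic energy above the separated molecules at ωB97M-V/def2-TZVP//B3LYP-D3(BJ)/def2-SVP in the gas phase.

Now take the kinds of energy one at a time. With the zero-point term included, the step has a barrier that comes to 17.0 kcal/mol in electronic energy with zero-point energy above the separated molecules at ωB97M-V/def2-TZVP//B3LYP-D3(BJ)/def2-SVP in the gas phase. Next comes a barrier that comes to 16.4 kcal/mol in enthalpy above the separated molecules at ωB97M-V/def2-TZVP//B3LYP-D3(BJ)/def2-SVP in the gas phase.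

What enters the rate of a step is the cost of reaching the saddle point from the starting state at a fixed temperature and pressure.

The harmonic treatment yields a barrier that comes to 29.7 kcal/mol in free energy (harmonic, 1 atm) above the separated molecules at ωB97M-V/def2-TZVP//B3LYP-D3(BJ)/def2-SVP in the gas phase. Grimme's treatment of the low modes yields a barrier that comes to 30.7 kcal/mol in free energy (low modes after Grimme, 1 atm) above the separated molecules at ωB97M-V/def2-TZVP//B3LYP-D3(BJ)/def2-SVP in the gas phase. The other standard state brings a barrier that comes to 27.8 kcal/mol in free energy (harmonic, 1 M) above the separated molecules at ωB97M-V/def2-TZVP//B3LYP-D3(BJ)/def2-SVP in the gas phase. With Grimme's low modes, that standard state brings a barrier that comes to 28.8 kcal/mol in free energy (low modes after Grimme, 1 M) above the separated molecules at ωB97M-V/def2-TZVP//B3LYP-D3(BJ)/def2-SVP in the gas phase.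

From where is the barrier counted? So far the zero has been the pair of separated molecules. The two partners also form a complex, the minimum at the reactant end of the path, and this second zero carries a barrier that comes to 22.9 kcal/mol in electronic energy above the complex of the two partners at ωB97M-V/def2-TZVP//B3LYP-D3(BJ)/def2-SVP in the gas phase. The same zero also carries a barrier that comes to 25.1 kcal/mol in free energy (harmonic, 1 M) above the complex of the two partners at ωB97M-V/def2-TZVP//B3LYP-D3(BJ)/def2-SVP in the gas phase. Counted from the complex of the two partners the barrier in electronic energy at B3LYP-D3(BJ)/def2-SVP in the gas phase is 8.9 kcal/mol higher than counted from the separated molecules. Keep basis-set superposition in mind: with a double-zeta basis, partners that sit close use each other's basis functions, so the complex and the saddle point both come out a few kcal/mol too low relative to the separated molecules.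

Where does the step lead? The path ends with a -21.2 kcal/mol reaction energy in electronic energy between the minima at the two ends of the path at ωB97M-V/def2-TZVP//B3LYP-D3(BJ)/def2-SVP in the gas phase. The geometry level has a -16.3 kcal/mol reaction energy in electronic energy between the minima at the two ends of the path at B3LYP-D3(BJ)/def2-SVP in the gas phase.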